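One bond has to be made and two have to be broken in `C/[CH:3]=[N:7]\[NH:8][CH:4](C)C>>C[CH2:4]C.C[CH:3]=[N+:7]=[N-:8]`: C4-H8 forms, N8-H8 breaks and C4-N8 breaks. H8 passes from N8 to C4, and C4 leaves with its two methyl groups as propane, `C[CH2:4]C`. What remains is the chain of C3, N7 and N8 in `C[CH:3]=[N+:7]=[N-:8]`, drawn with a positive formal charge on N7 and a negative one on N8. N8-N7, single in the reactant, rises to a double bond in this product. At the saddle point three of the named atoms, C4, H8 and N8, form a ring, and a bond that changes lies outside it.

The saddle point and the minima on both sides were optimised at B3LYP-D3(BJ)/def2-SVP, and every other level in this account is a single point on those geometries. How high is the barrier at the level of the geometries, and what is the energy of the whole step? What follows is electronic energy at B3LYP-D3(BJ)/def2-SVP in the gas phase wherever nothing else is named, with each barrier counted from the minimum at the reactant end of the path. The calculation finds a barrier of 63.9 kcal/mol in electronic energy above the minimum at the reactant end of the path at B3LYP-D3(BJ)/def2-SVP in the gas phase. Beside it stands a reaction energy of 7.2 kcal/mol in electronic energy between the minima at the two ends of the path at B3LYP-D3(BJ)/def2-SVP in the gas phase.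

What does B3LYP/def2-SVP give on these geometries? On those geometries the calculation yields a barrier of 63.4 kcal/mol in electronic energy above the minimum at the reactant end of the path at B3LYP/def2-SVP//B3LYP-D3(BJ)/def2-SVP in the gas phase. For the whole step it comes to a reaction energy of 4.5 kcal/mol in electronic energy between the minima at the two ends of the path at B3LYP/def2-SVP//B3LYP-D3(BJ)/def2-SVP in the gas phase. Going from B3LYP-D3(BJ)/def2-SVP to B3LYP/def2-SVP//B3LYP-D3(BJ)/def2-SVP, in electronic energy in the gas phase, moves the barrier, counted from the minimum at the reactant end of the path, by 0.5 kcal/mol, which counts as about the same.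

The question now passes to M06-2X/def2-TZVP: what barrier stands there, on the geometries already in hand? On the same geometries the calculation arrives at a barrier of 73.4 kcal/mol in electronic energy above the minimum at the reactant end of the path at M06-2X/def2-TZVP//B3LYP-D3(BJ)/def2-SVP in the gas phase. Alongside it comes a reaction energy of 9.6 kcal/mol in electronic energy between the minima at the two ends of the path at M06-2X/def2-TZVP//B3LYP-D3(BJ)/def2-SVP in the gas phase. Going from B3LYP-D3(BJ)/def2-SVP to M06-2X/def2-TZVP//B3LYP-D3(BJ)/def2-SVP, in electronic energy in the gas phase, raises the barrier, counted from the minimum at the reactant end of the path, by 9.5 kcal/mol.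

One level remains: what does ωB97M-V/def2-TZVP give for the barrier and the whole step on those geometries? Here the computed figure is a barrier of 74.1 kcal/mol in electronic energy above the minimum at the reactant end of the path at ωB97M-V/def2-TZVP//B3LYP-D3(BJ)/def2-SVP in the gas phase. With it goes a reaction energy of 10.3 kcal/mol in electronic energy between the minima at the two ends of the path at ωB97M-V/def2-TZVP//B3LYP-D3(BJ)/def2-SVP in the gas phase. Going from B3LYP-D3(BJ)/def2-SVP to ωB97M-V/def2-TZVP//B3LYP-D3(BJ)/def2-SVP, in electronic energy in the gas phase, raises the barrier, counted from the minimum at the reactant end of the path, by 10.3 kcal/mol.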